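Two bonds have to break in `CCC(=O)[C@:5]1(CC)[CH2:7][C:1](=O)[O:3]1>>CCC(=O)[C:5](CC)=[CH2:7].O=[C:1]=[O:3]`: C7-C1 and C5-O3. As drawn, from left to right, this step is a loss of carbon dioxide from a beta-lactone ([2+2] cycloreversion to an alkene).

What are you looking at on the left? The reactant `CCC(=O)[C@:5]1(CC)[CH2:7][C:1](=O)[O:3]1` holds a four-membered ring of three carbons and one oxygen. Walk round it with me: C5 is bonded to C7, C7 to C1, C1 to O3, and O3 back to C5. What sits on those atoms? C7 is a methylene carbon with two hydrogens. C1 is the carbonyl carbon of the lactone, and its second oxygen stands outside the ring, joined by a double bond. C5 carries an ethyl group and a propanoyl group, attached through its ketone carbon, and is drawn with a defined configuration. And on the right? You have two separate molecules: the ketone `[CH2:7]=[C:5](CC)C(=O)CC` and carbon dioxide, `O=[C:1]=[O:3]`. Does any new pair of atoms get joined? No, you will find none. Which bonds change, then? C7-C5 rises to a double bond, and that gives the ketone a terminal methylene group on the carbon next to its carbonyl carbon. O3-C1 rises to a double bond as well, and C1 departs with both of its oxygens.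

The geometries come from B3LYP-D3(BJ)/def2-SVP and stay the same at both levels; reaction energies are differences between the separate, relaxed molecules of the two sides; electronic energies in the gas phase are used throughout. From B3LYP/def2-SVP to B3LYP-D3(BJ)/def2-SVP this step's reaction energy goes from -13.2 kcal/mol to -8.9 kcal/mol, a shift of +4.3 kcal/mol. Within the class, over 172 counted steps, the shift has its median at +4.2 kcal/mol; +3.4 kcal/mol to +4.8 kcal/mol holds eight of ten; this step is among those counted and lies inside that span. Given a further step of the class, add 4.2 kcal/mol to its reaction energy at B3LYP/def2-SVP to estimate the one at B3LYP-D3(BJ)/def2-SVP; 0.8 kcal/mol is the margin (how far that span reaches from its median); the margin is on the shift between the two levels alone, not on how accurate either level is. On this step: -13.2 kcal/mol plus 4.2 kcal/mol gives -9.0 kcal/mol; the calculation at B3LYP-D3(BJ)/def2-SVP has -8.9 kcal/mol, a gap of 0.1 kcal/mol, inside the margin.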